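What becomes of this chlorine-bearing chain when its two ends meet, and what does each carbon carry through the step?

Take the drawing: `Cl[C:2](/[CH:4]=[CH:1]\[CH:8]=[CH2:7])=[CH2:3]>>Cl[C:2]1=[CH:4][CH:1]=[CH:8][CH2:7][CH2:3]1`. A chlorine sits on C2, right beside the methylene end C3, and the rest of the chain carries hydrogen alone.

As drawn, from left to right, this step is a 6 pi electrocyclic ring closure.

The reactant is a chain of six carbons, a triene with three double bonds in a row: C3 to C2, C4 to C1, and C8 to C7. The single bonds C4-C2 and C8-C1 link them. The middle double bond is drawn cis, with C2 and C8 on the same side of it. Each end of the chain, C3 and C7, is a methylene carbon with two hydrogens and no other group. C4, C1 and C8 each carry one hydrogen. C2 carries no hydrogen; its substituent is the chlorine, one atom in from the end of the chain.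

C7-C3 forms and joins the two ends, the one new bond of the step. No bond breaks outright, as drawn, and the other five changes are changes of bond order. C2-C3 drops to a single bond, C1-C4 drops to a single bond, and C7-C8 drops to a single bond. Of the two old single bonds, C4-C2 rises to a double bond and C8-C1 rises to a double bond. The carbon-chlorine bond stands outside all these changes.

What is new in the product, `ClC1=CC=CCC1`, is a six-membered ring of carbon: the two old ends are now neighbouring ring methylene groups, and the chlorine stands on a carbon of one of its two double bonds.

On geometries from B3LYP-D3(BJ)/def2-SVP throughout: electronic energies in the gas phase, with barriers from the reactant at its lowest located minimum.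

Between B3LYP/def2-SVP and B3LYP-D3(BJ)/def2-SVP this step's barrier moves by -1.6 kcal/mol: from 27.1 kcal/mol to 25.5 kcal/mol.

The 171 steps of its class computed alike show -1.5 kcal/mol in the median for that change, eight of ten between -3.3 kcal/mol and -1.0 kcal/mol: this step lies inside that span.

For a next step of this class computed alike: add the class's median to the barrier at B3LYP/def2-SVP and allow for 1.8 kcal/mol: so near the sum came to the barrier at B3LYP-D3(BJ)/def2-SVP in eight of ten or more of these steps.

For this step too the sum came within the allowance: 25.6 kcal/mol, 0.1 kcal/mol from its barrier at B3LYP-D3(BJ)/def2-SVP.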